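Which bonds have to be made and broken in `CCC/[C:4](C)=[S+:6]/[O-:8].c1cc([C:1]#[CH:3])co1>>CCC[C@@:4]1(C)[S:6][O:8][C:1](c2ccoc2)=[CH:3]1`? Two bonds form, C4-C3 and O8-C1, and no bond breaks outright. What happens to the others? C4-S6 is a double bond on the left and drops to a single bond in the product. C3-C1 is a triple bond on the left and drops to a double bond. S6-O8 is drawn as a single bond on both sides of the arrow, with a formal plus charge on S6 and a formal minus charge on O8 on the left, and neither in the product.

Now take the partners one at a time. On the left you have a sulfine: C4 carries a methyl group and a propyl group and is double-bonded to S6, and S6 carries O8. That gives you three atoms in a row, with C4 and O8 as the ends. The other partner is a terminal alkyne: C3 carries the one hydrogen, and C1 carries a furan ring, attached through a ring carbon that has no bond to the ring oxygen.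

Three atoms and two atoms: what do you get when the ends meet? You get a ring of five atoms, C4, S6, O8, C1 and C3. Which end goes to which? The product tells you: C4 is bonded to C3, the carbon with the hydrogen, and O8 is bonded to C1, the carbon with the furan ring. C4 now carries four different groups, methyl, propyl, S6 and C3, so it is a stereocentre.

Between the complex of the two partners and this product, the calculation has one saddle point, and the reacting atoms form a ring of five atoms there. How high is it?

Energies are electronic, at B3LYP-D3(BJ)/def2-SVP; the barrier is counted from the complex of the two partners; each number in a solvent rests on single points at the gas-phase geometries and is set against the gas phase; 0.5 kcal/mol or less counts as about the same. For this step the calculation arrives at a barrier of 21.8 kcal/mol in the gas phase. Acetonitrile raises the barrier by 1.0 kcal/mol in the conductor-like model and raises it by 0.6 kcal/mol in SMD. The furan ring on C1 appears unchanged in the product. Toluene raises the barrier by 0.6 kcal/mol in the conductor-like model and raises it by 0.2 kcal/mol in SMD: the second counts as about the same as in the gas phase. Acetonitrile and toluene leave the barrier about where the other does, 0.4 kcal/mol apart, both in the conductor-like model. Charges are IAO charges. The labelled atoms are C1 and C3 of the alkyne and C4, S6 and O8 of the sulfine, and at them C4-C3 and O8-C1 form, C4-S6 drops to a single bond and C3-C1 drops to a double bond. At the transition state the labelled atoms bear 0.31 e less charge, signs aside, than at the reactant end of the path. Take 100 steps computed alike whose labelled atoms bear over 0.10 e less charge, signs aside, at the transition state: acetonitrile in the conductor-like model lowers the barrier in 31 of them, leaves it about the same in 35 and raises it in 34; this step is among the 34 with the higher barrier; in SMD acetonitrile raises this step's barrier. Oxidised sulfur needs a larger basis than def2-SVP. On the same geometries the more reliable ωB97M-V/def2-TZVP gives this step a gas-phase barrier of 29.6 kcal/mol.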